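In `CO/[C:2](=[N:1]\C)[N-:6][N+:3]#[C:5]c1cc(F)cc(F)c1>>CO[c:2]1[n:1](C)[c:5](-c2cc(F)cc(F)c2)[n:3][n:6]1`, C2 carries a methoxy group and is drawn with a double bond to N1, which carries a methyl group. C2 is also bonded to N6, the atom with the formal negative charge, and N6 is joined to N3, the atom with the formal positive charge. N3 is drawn with a triple bond to C5, and C5 carries a phenyl ring with two fluorine atoms. N1 and C5 stand at the two ends of this chain. C5-N1 forms, and the product has a five-membered ring of C2, N1, C5, N3 and N6, with the methoxy group on C2, the methyl group on N1 and the fluorinated phenyl ring on C5.

As drawn, from left to right, this step is a ring closure of an N-imidoyl nitrile imine to a 4H-1,2,4-triazole.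

The saddle point of this step and the minima on both sides were optimised at B3LYP-D3(BJ)/def2-SVP in gas phase, and every other level discussed here is a single point on those structures. Two questions are open. How high is the barrier to the ring closure, and what reaction energy goes with it? And how far do these two numbers differ from one level to the next?

Unless the sentence names something else, read every energy as electronic energy at B3LYP-D3(BJ)/def2-SVP in the gas phase and every barrier as measured from the reactant at its lowest located minimum. The optimised structures give the ring closure a 5.4 kcal/mol barrier in electronic energy above the reactant at its lowest located minimum at B3LYP-D3(BJ)/def2-SVP in the gas phase. For the whole step, the calculation arrives at a -52.0 kcal/mol reaction energy in electronic energy between the reactant and the product, each at its lowest located minimum at B3LYP-D3(BJ)/def2-SVP in the gas phase.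

The next level is B3LYP/def2-SVP, and here the ring closure has a 7.0 kcal/mol barrier in electronic energy above the reactant at its lowest located minimum at B3LYP/def2-SVP//B3LYP-D3(BJ)/def2-SVP in the gas phase. With B3LYP-D3(BJ)/def2-SVP as the reference, B3LYP/def2-SVP//B3LYP-D3(BJ)/def2-SVP gives a barrier, counted from the reactant at its lowest located minimum, that is 1.6 kcal/mol higher, in electronic energy in the gas phase. The whole step comes to a -49.3 kcal/mol reaction energy in electronic energy between the reactant and the product, each at its lowest located minimum at B3LYP/def2-SVP//B3LYP-D3(BJ)/def2-SVP in the gas phase.

Two levels remain, which use one functional with two different basis sets. The first of them assigns the ring closure a 5.4 kcal/mol barrier in electronic energy above the reactant at its lowest located minimum at ωB97X-D/6-311+G(d,p)//B3LYP-D3(BJ)/def2-SVP in the gas phase. For the whole step it yields a -59.0 kcal/mol reaction energy in electronic energy between the reactant and the product, each at its lowest located minimum at ωB97X-D/6-311+G(d,p)//B3LYP-D3(BJ)/def2-SVP in the gas phase. From B3LYP-D3(BJ)/def2-SVP to ωB97X-D/6-311+G(d,p)//B3LYP-D3(BJ)/def2-SVP the barrier, counted from the reactant at its lowest located minimum, moves by 0.0 kcal/mol: the two values count as about the same; both barriers are in electronic energy in the gas phase.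

The second basis set gives the ring closure a 5.9 kcal/mol barrier in electronic energy above the reactant at its lowest located minimum at ωB97X-D/def2-TZVP//B3LYP-D3(BJ)/def2-SVP in the gas phase. The whole step then stands at a -58.0 kcal/mol reaction energy in electronic energy between the reactant and the product, each at its lowest located minimum at ωB97X-D/def2-TZVP//B3LYP-D3(BJ)/def2-SVP in the gas phase. With B3LYP-D3(BJ)/def2-SVP as the reference, ωB97X-D/def2-TZVP//B3LYP-D3(BJ)/def2-SVP moves the barrier, counted from the reactant at its lowest located minimum, by no more than 0.5 kcal/mol, in electronic energy in the gas phase: the two values count as about the same.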